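Look at the drawn structures with me. You have two dienes, `C=C/C=C/C` and `C=C/C=C/OC`, and one partner, `[CH2:5]=[C:7](Br)C=O`, whose carbon C7 carries a bromine and an aldehyde group and whose other alkene carbon, C5, is a bare methylene end. Written with labels, the methyl case is `C/[CH:2]=[CH:9]/[CH:8]=[CH2:3].O=C[C:7](Br)=[CH2:5]>>C[C@H:2]1[CH:9]=[CH:8][CH2:3][CH2:5][C@:7]1(Br)C=O`. Which bonds must form? Two of them: C3-C5 joins the two methylene ends, and C2-C7 joins the substituted end of the diene to the carbon with the bromine. C8-C9 rises to a double bond. C3-C8, C9-C2 and C5-C7 each drops to a single bond. Where is the change? The one group that differs sits on C2, an atom that gains a bond: methyl in one member, methoxy in the other. Both members run through an exo transition state whose reacting atoms form a ring of six, with the aldehyde carbonyl group s-cis to the C5-C7 double bond.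

What should a methoxy group on C2 do, set against a methyl group? The forecaster reasoned that an oxygen lone pair would feed the diene far more strongly than a methyl group could. The methoxy diene should then have a higher-lying occupied orbital and a smaller orbital gap with the dienophile. The forecaster argued that charge transfer would stabilize the methoxy transition state. The forecaster concluded that the methoxy member would have the lower barrier and guessed a size for the gap.

What does the calculation give? Unless something else is named, an energy here is an electronic energy at ωB97M-V/def2-TZVP on geometries from B3LYP-D3(BJ)/def2-SVP in the gas phase, and a barrier is counted from the separated molecules. Take the order of the two barriers. The blind forecast that the methoxy member would have the lower barrier holds: the barrier in electronic energy above the separated molecules at ωB97M-V/def2-TZVP//B3LYP-D3(BJ)/def2-SVP in the gas phase for the methyl member, 15.6 kcal/mol, is higher than that for the methoxy member, 13.8 kcal/mol. Now the size of the gap: the blind forecast of 5.0 kcal/mol for the gap by which the methoxy member would lie below the other, both barriers taken in electronic energy above the separated molecules at ωB97M-V/def2-TZVP//B3LYP-D3(BJ)/def2-SVP in the gas phase, came out 3.2 kcal/mol too large. Side by side, the barrier in electronic energy above the separated molecules at ωB97M-V/def2-TZVP//B3LYP-D3(BJ)/def2-SVP in the gas phase of the methoxy member lies 1.8 kcal/mol below that of the methyl member.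

Now look at each transition state in turn, bond by bond. By bond order is meant the Wiberg bond order in the IAO basis, by charge the IAO charge, at B3LYP-D3(BJ)/def2-SVP. Start at C2, the atom that carries the group, and compare its new bond with the one at the other end of the diene. At the transition state of the methyl member, C2-C7 is less advanced than C3-C5, and at the transition state of the methoxy member, C2-C7 is less advanced than C3-C5. How evenly do the two new bonds come in? The synchronicity at the transition state of the methoxy member, 0.40, is smaller than that at the transition state of the methyl member, 0.49. And where on the path do the two members stand? The transition state is early in both members.

Now the charges, beginning on the atom with the group. The charge on C2 at the transition state of the methoxy member, 0.12 e, is more positive than that at the transition state of the methyl member, -0.07 e. Across the new contact, you find C7 with a charge of -0.14 e at the transition state of the methyl member and C7 with a charge of -0.16 e at the transition state of the methoxy member. Next come the mean progress of the bonds and the charges at the methylene ends. The two members are about the same in the mean share of their change in bond order that the two forming bonds have made, the charge on C3 and the charge on C5, all at the transition state.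

Where does the step end? The reaction energy in electronic energy between the separate, relaxed molecules of the two sides at ωB97M-V/def2-TZVP//B3LYP-D3(BJ)/def2-SVP in the gas phase for the methyl member, -47.1 kcal/mol, is lower than that for the methoxy member, -42.3 kcal/mol. One last look at the barriers. The barrier in electronic energy above the separated molecules at B3LYP-D3(BJ)/def2-SVP in the gas phase for the methoxy member, 5.4 kcal/mol, is lower than that for the methyl member, 7.7 kcal/mol.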